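Question: which bonds change in the step `Cl[C:6]#[N+:4][O-:7].C[C@H](Br)[CH:1]=[O:5]>>C[C@H](Br)[C@@H:1]1[O:7][N:4]=[C:6](Cl)[O:5]1`, and what barrier does the calculation give for it?

As drawn, from left to right, this step is a 1,3-dipolar cycloaddition of a nitrile oxide to a carbonyl group.

In `[O-:7][N+:4]#[C:6]Cl` a chlorine atom sits directly on C6, the carbon end of the nitrile oxide, and C6 is joined by a triple bond to N4. N4 carries a formal positive charge and is bonded to O7, which carries a formal negative charge. The chlorine atom is the one substituent on this chain of three atoms. In `C[C@H](Br)[CH:1]=[O:5]` the carbonyl group is C1 doubly bonded to O5. C1 bears a hydrogen atom and a neighbouring carbon, and that carbon is a stereocentre holding a bromine atom, a methyl group and a hydrogen atom. This neighbouring carbon has no bond on the list of changes.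

Two bonds form, each joining an end of the nitrile oxide to an end of the carbonyl group. C6-O5 joins the chlorine-bearing carbon to the carbonyl oxygen, and O7-C1 joins the oxygen of the nitrile oxide to the carbonyl carbon. O5-C1 drops to a single bond, and C6-N4, drawn triple in the nitrile oxide, is drawn double in the product. At the saddle point the reacting atoms form a ring of five atoms.

The product `C[C@H](Br)[C@@H:1]1[O:7][N:4]=[C:6](Cl)[O:5]1` holds a new five-membered ring and no formal charges. C1 now bears two ring oxygens, and it is a new stereocentre. C6 keeps its chlorine atom and now bears O5.

The geometries come from B3LYP-D3(BJ)/def2-SVP; the barriers, electronic energies in the gas phase, count from the separated molecules. Between B3LYP/def2-SVP and B3LYP-D3(BJ)/def2-SVP this step's barrier moves by -5.0 kcal/mol: from 11.8 kcal/mol to 6.8 kcal/mol. The class's own record, 47 steps computed alike: a median move of -5.5 kcal/mol, eight of ten from -6.6 kcal/mol to -4.8 kcal/mol: this step lies inside that span. What to allow for on a next step of this class computed alike: 1.1 kcal/mol around the barrier at B3LYP/def2-SVP with the class's median added, as in eight of ten or more of these steps. On this step itself 11.8 kcal/mol with the median added gives 6.3 kcal/mol, 0.5 kcal/mol from the 6.8 kcal/mol at B3LYP-D3(BJ)/def2-SVP: within that allowance; taken as it is, the barrier at B3LYP/def2-SVP misses that at B3LYP-D3(BJ)/def2-SVP by 5.0 kcal/mol; this step is itself among the 47 steps counted.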